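`C[N+:9](=[CH2:7])[N-:3]C(=O)c1ccccc1.N#CC[C:4]#[CH:2]`

The structures show a benzoyl group on N3 and a methyl group on N9 in the reaction `C[N+:9](=[CH2:7])[N-:3]C(=O)c1ccccc1.N#CC[C:4]#[CH:2]>>C[N:9]1[CH2:7][C:4](CC#N)=[CH:2][N:3]1C(=O)c1ccccc1`. The step drawn here, read from left to right, is a 1,3-dipolar cycloaddition of an azomethine imine to an alkyne. The azomethine imine is a chain of three atoms: the methylene carbon C7, doubly bonded to N9; N9 with a formal positive charge; and N3 with a formal negative charge. The carbonyl carbon of the benzoyl group is attached directly to N3, whereas C7 bears two hydrogens and no other substituent. The alkyne has one hydrogen on its terminal carbon, C2. Its internal carbon, C4, carries a cyanomethyl group, in which a methylene link joins C4 to the cyano group. Two bonds form in this step, each joining one end of the azomethine imine to one alkyne carbon. C7-C4 forms as a new carbon-carbon bond, and N3-C2 forms as a new carbon-nitrogen bond. C7-N9 drops to a single bond. C4-C2 is drawn triple in the alkyne and double in the product. The product contains a new five-membered ring of N9, C7, C4, C2 and N3, and it has no formal charges. On the ring double bond, C4 bears the cyanomethyl group and C2 bears its hydrogen. The geometries come from B3LYP-D3(BJ)/def2-SVP; the barriers, electronic energies in the gas phase, count from the separated molecules. -9.1 kcal/mol: by so much this step's barrier moves from B3LYP/def2-SVP, 15.3 kcal/mol, to B3LYP-D3(BJ)/def2-SVP, 6.2 kcal/mol. Computed alike, 392 steps of its class show a median move of -8.6 kcal/mol; between -10.1 kcal/mol and -7.3 kcal/mol fall eight of ten moves: this step lies inside that span. What carries over to a next step computed alike is the barrier at B3LYP/def2-SVP plus the class's median, with an allowance of 1.5 kcal/mol, as an estimate of the barrier at B3LYP-D3(BJ)/def2-SVP: the sum lay that near in eight of ten or more of the steps counted. The bare distance between this step's two barriers is 9.1 kcal/mol; the sum comes to 6.7 kcal/mol with the median, 0.5 kcal/mol away: within the allowance. The 392 steps counted include this step.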